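In `c1ccc([CH:4]=[N+:7]=[N-:3])cc1.C[C:8]#[C:9]C=O>>C[C:8]1=[C:9](C=O)[N:3]=[N:7][C@@H:4]1c1ccccc1`, C4 carries a phenyl ring and one hydrogen and is joined to N7, and N3 stands at the open end of that chain. On the alkyne, C8 carries a methyl group and C9 carries the aldehyde group. Two bonds form, C4-C8 and N3-C9, so the carbon with the methyl group ends up joined to the carbon with the phenyl ring, and the carbon with the aldehyde group ends up joined to the end nitrogen. The drawn product holds a ring of five atoms.

As drawn, from left to right, this step is a 1,3-dipolar cycloaddition of a diazo compound to an alkyne.

How high is the climb to the saddle point of this step? Which kind of energy is that height given in, and from which starting point is it counted?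

For what comes next, unless something else is named, an energy here is an electronic energy at ωB97M-V/def2-TZVP on geometries from B3LYP-D3(BJ)/def2-SVP in the gas phase, and a barrier is counted from the separated molecules. On that footing the calculation has a barrier in electronic energy above the separated molecules at ωB97M-V/def2-TZVP//B3LYP-D3(BJ)/def2-SVP in the gas phase that comes to 12.7 kcal/mol. Zero-point energy is the next term, and with it the step has a barrier in electronic energy with zero-point energy above the separated molecules at ωB97M-V/def2-TZVP//B3LYP-D3(BJ)/def2-SVP in the gas phase that comes to 13.9 kcal/mol. Enthalpy is the next kind of energy, and here the step has a barrier in enthalpy above the separated molecules at ωB97M-V/def2-TZVP//B3LYP-D3(BJ)/def2-SVP in the gas phase that comes to 13.3 kcal/mol.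

The quantity that comes next is the one that fixes the rate of a step at a given temperature: the gap between the saddle point and the starting state, with heat and disorder both counted in. The harmonic treatment of the vibrations gives a barrier in free energy (harmonic, 1 atm) above the separated molecules at ωB97M-V/def2-TZVP//B3LYP-D3(BJ)/def2-SVP in the gas phase that comes to 26.7 kcal/mol. Next comes the treatment of the low modes, with a barrier in free energy (low modes after Grimme, 1 atm) above the separated molecules at ωB97M-V/def2-TZVP//B3LYP-D3(BJ)/def2-SVP in the gas phase that comes to 27.4 kcal/mol. The standard state is the last setting to change. The harmonic case then gives a barrier in free energy (harmonic, 1 M) above the separated molecules at ωB97M-V/def2-TZVP//B3LYP-D3(BJ)/def2-SVP in the gas phase that comes to 24.8 kcal/mol. The low-mode case then has a barrier in free energy (low modes after Grimme, 1 M) above the separated molecules at ωB97M-V/def2-TZVP//B3LYP-D3(BJ)/def2-SVP in the gas phase that comes to 25.5 kcal/mol.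

All of these start from the separated molecules. The two molecules also form a complex at the reactant end of the path, and that minimum is a second place to start. Counted from it, the step has a barrier in electronic energy above the complex of the two partners at ωB97M-V/def2-TZVP//B3LYP-D3(BJ)/def2-SVP in the gas phase that comes to 18.7 kcal/mol. On the free-energy side the same start gives a barrier in free energy (low modes after Grimme, 1 atm) above the complex of the two partners at ωB97M-V/def2-TZVP//B3LYP-D3(BJ)/def2-SVP in the gas phase that comes to 20.0 kcal/mol.

How far apart do the two zeros lie? Counted from the complex of the two partners the barrier in electronic energy at B3LYP-D3(BJ)/def2-SVP in the gas phase is 8.6 kcal/mol higher than counted from the separated molecules. Keep basis-set superposition in mind: with a double-zeta basis, partners that sit close use each other's basis functions, so the complex and the saddle point both come out a few kcal/mol too low relative to the separated molecules.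

Now the end of the path. The step shows a -39.4 kcal/mol reaction energy in electronic energy between the minima at the two ends of the path at B3LYP-D3(BJ)/def2-SVP in the gas phase. The same step has a -46.6 kcal/mol reaction energy in electronic energy between the minima at the two ends of the path at ωB97M-V/def2-TZVP//B3LYP-D3(BJ)/def2-SVP in the gas phase.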